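`C1CCC(/[CH:4]=[CH:7]\[CH2:8][O:3][C:1]#[N:2])C1>>C1CCC([C@@H:4]([N:2]=[C:1]=[O:3])[CH:7]=[CH2:8])C1`

`O=C(C(F)(F)F)/[CH:4]=[CH:7]\[CH2:8][O:3][C:1]#[N:2]>>O=C(C(F)(F)F)[C@@H:4]([N:2]=[C:1]=[O:3])[CH:7]=[CH2:8]`

As drawn, from left to right, either reaction is a [3,3]-sigmatropic rearrangement of an allylic cyanate or thiocyanate to an isocyanate or isothiocyanate.

Both reactions share one reacting chain: C4 and C7 are joined by a double bond, C7 is bonded to the methylene carbon C8, C8 carries O3, and O3 is bonded to C1, which ends the chain in a triple bond to N2. Each reactant is an allylic cyanate, and N2, C1, O3, C8, C7 and C4 make up the ring of six atoms at the transition state. In both reactions the new bond N2-C4 forms and O3-C8 breaks. Within that ring, C1-O3 rises to a double bond, C8-C7 rises to a double bond and C7-C4 drops to a single bond, while N2-C1 goes from triple to double as drawn. The one group that is changed sits on C4, an atom that gains a bond. In the cyclopentyl member, C4 is bonded to a carbon of a saturated five-membered ring. In the trifluoroacetyl member, C4 is bonded to a ketone carbonyl carbon whose other substituent is a trifluoromethyl group. Each product is an allylic isocyanate: C4 carries N2, the changed group, a hydrogen and the terminal alkene C7-C8.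

Both members' barriers are counted from the reactant at its lowest located minimum; at 1.0 kcal/mol or less a gap counts as too close to call; the barriers are given in electronic energy, in the gas phase; each structure is the one optimised at B3LYP-D3(BJ)/def2-SVP, whatever the level of its energy.

The cyclopentyl member comes to a barrier of 15.0 kcal/mol at B3LYP-D3(BJ)/def2-SVP, the trifluoroacetyl member to one of 16.8 kcal/mol; between the two lies a gap of 1.8 kcal/mol, the cyclopentyl member being the lower.

At B3LYP-D3(BJ)/def2-TZVP the calculation gives 12.7 kcal/mol for the cyclopentyl member and 15.9 kcal/mol for the trifluoroacetyl member; the cyclopentyl member's is the lower by 3.2 kcal/mol.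

Between B3LYP-D3(BJ)/def2-SVP and B3LYP-D3(BJ)/def2-TZVP the two barriers move by -2.3 kcal/mol (the cyclopentyl member) and -0.9 kcal/mol (the trifluoroacetyl member); the gap between the two, counted as the trifluoroacetyl member's barrier less the cyclopentyl member's, changes from +1.8 kcal/mol to +3.2 kcal/mol, by 1.4 kcal/mol.

Across 209 counted pairs of 152 reactions in this class, the same change of level moves a barrier by 2.0 kcal/mol in the median and a pair's gap by 0.4 kcal/mol, sizes without sign; eight of ten gaps move by 0.7 kcal/mol or less; among the 143 pairs with a called gap at B3LYP-D3(BJ)/def2-SVP the order is the same at B3LYP-D3(BJ)/def2-TZVP for 136, the other way round for none and too close to call for 7; this pair is among those counted.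

Where a further pair of the class comes in, the gap at B3LYP-D3(BJ)/def2-SVP stands for the gap at B3LYP-D3(BJ)/def2-TZVP, give or take 0.7 kcal/mol in eight cases of ten; a single barrier is another matter: its median move, 2.0 kcal/mol, is at least twice the gap's, 0.4 kcal/mol; these numbers are on the change of level alone, not on how true either level is.

For this pair the gap's move is 1.4 kcal/mol: beyond the 0.7 kcal/mol that covers eight cases of ten; the order of the two holds, with the cyclopentyl member the lower at B3LYP-D3(BJ)/def2-SVP as at B3LYP-D3(BJ)/def2-TZVP.

How often such an estimate holds was counted on some computed cases of the class; for further cases it may hold less often.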